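In the reactant of `C[N+:1](=[CH2:5])[CH-:3]/[C:7](C)=[C:4](/C1CC1)[CH3:2]>>C[N:1]([CH3:5])/[CH:3]=[C:7](/C)[C:4](C1CC1)=[CH2:2]`, a methyl group sits on N1, the methylene carbon C5 is joined to N1 by a double bond, and C3, a carbon with one hydrogen, is joined to N1 by a single bond. N1 carries the formal positive charge and C3 the formal negative charge. C3 is bonded to C7, which carries a second methyl group and a double bond to C4. C4 carries a cyclopropyl group and the methyl carbon C2, and H2 is one of the three hydrogens on C2. Counted along the chain, C2, C4, C7, C3, N1 and C5 make six atoms, with C2 at one end and C5 at the other.

As drawn, from left to right, this step is a [1,6] shift of hydrogen from a methyl group, cis to the dipole on the far carbon of the vinyl group, to the methylene end of a vinyl azomethine ylide, giving an N-methyl-1-aminodiene.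

On the right of the arrow, C5 is a methyl carbon on N1, N1 carries no formal charge, and C2 is a methylene end on C4. The cyclopropyl group stands on C4 on both sides of the arrow, and C3 keeps its one hydrogen. H2 is the one atom that changes its partner: one bond forms, H2-C5, and one breaks, H2-C2. In the drawing, C2-C4 rises to a double bond, C7-C3 rises to a double bond, C4-C7 drops to a single bond, and N1-C5 drops to a single bond.

Energies and bond orders now enter. Unless something else is named, barriers are counted from the minimum at the reactant end of the path and given in electronic energy, in the gas phase, at B3LYP-D3(BJ)/def2-SVP. Bond orders are Wiberg bond orders in the IAO basis and charges are IAO charges.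

The path can now be followed from the reactant end. The atoms to watch along it are H2, C2 and C5. 4% of the way along the stretch of the path in which the bonds change, the electronic energy at B3LYP-D3(BJ)/def2-SVP in the gas phase lies 1.0 kcal/mol above the minimum at the reactant end of the path; H2-C5 measures 1.94 Å (bond order 0.10), H2-C2 measures 1.13 Å (0.84).

Where does the transition state lie? 44% of the stretch of the path in which the bonds change lies before the transition state. What lengths do H2-C5 and H2-C2 have at the transition state? 44% of the way along the stretch of the path in which the bonds change, the electronic energy at B3LYP-D3(BJ)/def2-SVP in the gas phase lies 3.6 kcal/mol above the minimum at the reactant end of the path; H2-C5 measures 1.52 Å (bond order 0.35), H2-C2 measures 1.28 Å (0.58). How high is the transition state? The climb comes out as a barrier of 3.6 kcal/mol in electronic energy above the minimum at the reactant end of the path at B3LYP-D3(BJ)/def2-SVP in the gas phase. Beside it stands a barrier of 6.8 kcal/mol in electronic energy above the minimum at the reactant end of the path at ωB97M-V/def2-TZVP//B3LYP-D3(BJ)/def2-SVP in the gas phase. How far have the bond changes come at the transition state? Judged by how far the bond changes have come at the transition state, 35% on average (under 40% early, over 60% late), the transition state is early; the per cent of the stretch says where it lies on the way, which is another measure. The path has a single stage.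

Then H2-C5 and H2-C2 are read once more. 96% of the way along the stretch of the path in which the bonds change, the electronic energy at B3LYP-D3(BJ)/def2-SVP in the gas phase lies 15.1 kcal/mol below the minimum at the reactant end of the path; H2-C5 measures 1.11 Å (bond order 0.88), H2-C2 measures 1.95 Å (0.06). From the point at 96% of that stretch the energy has 7.0 kcal/mol yet to fall to the minimum at the product end of the path. The step has a reaction energy of -22.1 kcal/mol in electronic energy between the minima at the two ends of the path at B3LYP-D3(BJ)/def2-SVP in the gas phase.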